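`COC(=O)C[C:7](=[CH2:4])[CH2:5][S:8][C:6]#[N:1]>>COC(=O)C[C:7]([CH2:4][N:1]=[C:6]=[S:8])=[CH2:5]`

`C[Si](C)(C)O[C:7](=[CH2:4])[CH2:5][S:8][C:6]#[N:1]>>C[Si](C)(C)O[C:7]([CH2:4][N:1]=[C:6]=[S:8])=[CH2:5]`

One class holds both reactions shown: taken from left to right as drawn, either one is a [3,3]-sigmatropic rearrangement of an allylic cyanate or thiocyanate to an isocyanate or isothiocyanate.

One change separates the two structures: the group on C7, a (methoxycarbonyl)methyl group in the (methoxycarbonyl)methyl member and a trimethylsiloxy group in the trimethylsiloxy member. Left-hand side, both members: a thiocyanate. C5 is a methylene carbon carrying S8, S8 is bonded to C6, C6 is triple-bonded to N1, and C7 is double-bonded to the terminal methylene C4. Right-hand side, both members: an isothiocyanate. C4 carries N1, the chain N1, C6, S8 has two double bonds in a row, and C5 is the terminal methylene, double-bonded to C7. Bond changes for both: N1-C4 forms, and S8-C5 breaks. C5-C7 rises to a double bond, and C7-C4 drops to a single bond. C6-S8 rises to a double bond, and N1-C6 goes from triple to double. Now the changed group. On each side it is attached at C7, an atom whose bonds change, and C7 is bonded to C4 and C5, the carbons of N1-C4 and S8-C5. In the (methoxycarbonyl)methyl member a methylene carbon links it to C7, with the ester group on that carbon; in the trimethylsiloxy member an oxygen links it to C7, with the silicon on that oxygen.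

Structures are not part of the comparison: reactants and products are the gas-phase ones in both media; lower means more negative or less positive, and a lower member is named only where the two differ by more than 1.0 kcal/mol; one definition serves both members: right-hand side less left-hand side, taken between the reactant and the product, each at its lowest located minimum; the four reaction energies are electronic energies, computed at B3LYP-D3(BJ)/def2-SVP.

In the gas phase, -11.7 kcal/mol is computed as the reaction energy of the (methoxycarbonyl)methyl member, -12.7 kcal/mol as that of the trimethylsiloxy member, 1.0 kcal/mol from each other: no lower member is named.

The (methoxycarbonyl)methyl member has a reaction energy of -9.1 kcal/mol in a conductor-like polarizable continuum model of acetonitrile, the trimethylsiloxy member one of -10.4 kcal/mol; the trimethylsiloxy member's reaction energy is the lower of the two, by 1.3 kcal/mol.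

Subtracting the (methoxycarbonyl)methyl member's reaction energy from the trimethylsiloxy member's gives the energy of a formal exchange: the trimethylsiloxy member's reaction forwards, the (methoxycarbonyl)methyl member's backwards.

On going from the gas phase to the conductor-like model of acetonitrile the reaction energy of the (methoxycarbonyl)methyl member shifts by +2.6 kcal/mol, the one of the trimethylsiloxy member by +2.3 kcal/mol: the difference goes from -1.0 kcal/mol to -1.3 kcal/mol, a change of 0.3 kcal/mol.

From 147 reactions of this class 205 pairs were formed and counted: by size, reaction energies shift by 2.8 kcal/mol in the median and differences change by 0.5 kcal/mol; eight in ten differences change by no more than 1.0 kcal/mol; a lower member can be named in the gas phase in 151 pairs: in the conductor-like model of acetonitrile the same member is lower in 136, the other in none, and the call is too close in 15; this pair was itself counted.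

On a further pair from this class, estimate the difference in the conductor-like model of acetonitrile by the one in the gas phase; eight times out of ten the two lie within 1.0 kcal/mol; of the 151 ranked pairs the ranking survives in 136; single reaction energies are shifted at least twice as much, 2.8 kcal/mol against 0.5 kcal/mol in the median; whether the continuum model is right in itself, these counts do not say.

For this pair the rule is off by 0.3 kcal/mol, a miss within the 1.0 kcal/mol that covers eight pairs in ten; and a ranking is possible in the conductor-like model of acetonitrile (the trimethylsiloxy member lower) but not in the gas phase.

How often such an estimate holds was counted on some computed cases of the class; for further cases it may hold less often.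

The gas-phase reaction energies are better taken from ωB97M-V/def2-TZVP, which on the same geometries gives -4.0 kcal/mol for the (methoxycarbonyl)methyl member and -5.0 kcal/mol for the trimethylsiloxy member.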